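Let us put the starting structure on the board and stay with it for a moment. The reactant is `C/[CH:6]=[C:3]1[C-:9]=[O+:5]\1`. We read a three-membered ring made of C3, C9 and O5. As drawn, C9 carries the negative formal charge and O5 the positive one. Outside the ring, C3 holds a double bond to C6, and C6 bears a methyl group and a hydrogen.

Now the other end of the board. The product is `C[CH:6]=[C:9]=[C:3]=[O:5]`, an open chain with no ring and no formal charges. Going along that chain we meet the methyl group, then C6, C9, C3 and O5. In the reactant C6 was attached to C3; in the product it is attached to C9. So the ethylidene carbon has to change its partner, and the ring has to open.

Let us write the changes down one by one. C6-C9 forms. C6-C3 breaks. C9-O5 breaks, and with it the ring is gone. C3 keeps both of its ring neighbours as partners in the chain.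

That leaves us with questions that the drawing does not settle. Does the ring open and the carbon migrate in one sweep, or does one event come ahead of the other? Where on the way does the transition state lie? How high is it?

We need two conventions before we walk the path. For energies, barriers are counted from the minimum at the reactant end of the path; unless something else is named they are given in electronic energy, in the gas phase, at B3LYP-D3(BJ)/def2-SVP. For bonding, the bond orders are of Wiberg's kind, in the IAO basis.

Let us start on the reactant side of the summit and look at the ring bond to oxygen, next to the two bonds of C6: at 26% of the stretch of the path in which the bonds change the electronic energy at B3LYP-D3(BJ)/def2-SVP in the gas phase is 38.4 kcal/mol above the minimum at the reactant end of the path, with C6-C9 at 2.32 Å (bond order 0.34), C6-C3 at 1.38 Å (1.34), C9-O5 at 1.90 Å (0.68).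

The summit itself is next on our walk, and the transition state comes at 38% of the stretch of the path in which the bonds change. The calculation places there a 42.1 kcal/mol barrier in electronic energy above the minimum at the reactant end of the path at B3LYP-D3(BJ)/def2-SVP in the gas phase. On the same geometries, the second method yields a 46.4 kcal/mol barrier in electronic energy above the minimum at the reactant end of the path at ωB97M-V/def2-TZVP//B3LYP-D3(BJ)/def2-SVP in the gas phase.

Beyond the summit the thing to watch is C6 and its two carbon partners. What holds it now, and how distant is O5 from C9 by this stage? The computed path has this to show: at 74% of the stretch of the path in which the bonds change the electronic energy at B3LYP-D3(BJ)/def2-SVP in the gas phase is 9.7 kcal/mol above the minimum at the reactant end of the path, with C6-C9 at 1.51 Å (bond order 1.24), C6-C3 at 1.59 Å (0.64), C9-O5 at 2.48 Å (0.28).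

That brings us back to the question of sequence, ring opening against migration. For the new bond of C6, along the path C6-C9 lags behind C9-O5.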